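The forecaster could see the drawn structures, the bonds that change, and the level and medium of the calculation. It saw no length, no bond order and no energy. The reactant is `C/[C:2](=N/O)[C:7](=[O:3])[N:1](C)N`. In it the carbonyl carbon C7 carries O3 and sits between two atoms: the oxime carbon C2, which bears a methyl group, and the nitrogen N1, which bears a methyl and an amino group. The products are `[O+:3]#[C-:7]` and `C/[C:2](=N/O)[N:1](C)N`. Set side by side, the drawings show what must change. C7-C2 breaks and N1-C7 breaks, so C7 leaves with O3 alone as carbon monoxide. N1-C2 forms, so the nitrogen is bonded directly to the oxime carbon in the second product. The three reacting atoms N1, C7 and C2 form a ring of three at the transition state.

From these structures the forecaster reasoned that expelling carbon monoxide from an amide by such a shift would be costly. It argued that the amide carbon-nitrogen bond should be specially stabilised and that the carbon-carbon bond to C2 should be an ordinary strong single bond. The forecaster thought that carbon monoxide would recover the strength of its triple bond only once both bonds were largely gone. It reasoned that N1 would be able to donate toward C2 as the bond from C7 lengthened. In the forecaster's view the oxime nitrogen could likewise support positive character at C2. The forecaster concluded that these helpers would lower the barrier somewhat, but that the step would not become easy. On the geometry, the forecaster pictured C7-C2 stretched well beyond a single bond and expected N1-C2 to be only partly made. The forecaster reasoned that bond breaking would dominate and that the products would lie above the reactant in energy, so it judged that the transition state would be balanced between the two sides, that is, central.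

The RGD1 data set reports no path followed from this saddle point at a DFT level; it assigned the saddle point to this reaction with a trained classifier. The saddle point and the energies are the set's: electronic energies at B3LYP-D3/TZVP in the gas phase, each side as the set optimised it, each molecule on its own. Ours, at B3LYP-D3(BJ)/def2-SVP on the set's geometries, are the bond orders (Wiberg, IAO basis) and the IAO charges.

At the three-membered ring the calculation gives 1.72 Å for N1-C2 and 1.60 Å for C7-C2 and 1.74 Å for N1-C7 at the transition state. The bond orders describe the same picture: the calculation finds an N1-C2 bond order of 0.60, a C7-C2 bond order of 0.75 and an N1-C7 bond order of 0.62. Between the two breaking bonds, the bond order of C7-C2 at the transition state, 0.75, is larger than that of N1-C7, 0.62. The carbonyl bond itself shows a C7-O3 bond order of 1.98 at the transition state. Each bond's share of its change between reactant and product can be read next. On the new bond and the carbon-carbon bond: N1-C2 has made 51% of its change in bond order, and C7-C2 has made 18% of its change in bond order. On the carbon-nitrogen bond that breaks: N1-C7 has made 49% of its change in bond order. Two facts on the carbon-carbon bond go with these shares: at the transition state, C7-C2 is less advanced than N1-C2, and at the transition state, C7-C2 is less advanced than N1-C7. Over the whole ring, the three forming and breaking bonds have made 40% of their change in bond order on average at the transition state, and the calculation gives a synchronicity of 0.73 at the transition state. The charges in the ring are C7 with a charge of 0.25 e at the transition state, C2 with a charge of 0.18 e and N1 with a charge of -0.07 e.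

The energies come next. For the expulsion of carbon monoxide the calculation gives a 73.5 kcal/mol barrier above the reactant. Across the whole step it gives a reaction energy that comes to 15.6 kcal/mol. For the back reaction it gives a reverse barrier above the separate products that comes to 57.9 kcal/mol.

The verdicts can now be set down item by item. On the new bond: the blind forecast of 1.95 Å for N1-C2 at the transition state was 0.23 Å too long. On the carbon-carbon bond: the forecast of 2.00 Å for C7-C2 was 0.40 Å too long. On the character of the saddle point: the blind forecast that the transition state would be central does not hold: the transition state is early. On the energy: the blind forecast of 58.0 kcal/mol for the barrier was 15.5 kcal/mol too low.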